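The bonds that change can be read off `C=C[NH+:8]([O-:6])[CH:3]=C>>C=C[NH:8][O:6][CH:3]=C`. One bond forms and one breaks: C3-O6 forms, N8-C3 breaks. On the left stands a protonated nitrogen carrying a negatively charged oxygen and two vinyl groups. On the right one vinyl group hangs on the oxygen, and the nitrogen keeps its hydrogen, the other vinyl group and the oxygen.

Reactant end of the path, transition state, product end: in that order, the Wiberg orders (IAO basis, at B3LYP-D3(BJ)/def2-SVP) of the bonds that change: C3-O6 0.08, 0.49, 1.04; N8-C3 0.93, 0.66, 0.01.

The migrating vinyl carbon is an end of both changing bonds, and for C3-O6 and N8-C3 the calculation finds that none of the bonds that form or break is clearly ahead at the transition state: each has gone through 30% to 43% of its change in bond order. In the mode that belongs to the single imaginary frequency of 721i cm-1 at the transition state, C3-O6 has the largest share of the stretching of the two forming and breaking bonds: 63%.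

Again reactant end, transition state, product end of the path: the labelled atoms' IAO charges, at B3LYP-D3(BJ)/def2-SVP, in e: N8 0.17, 0.02, -0.18; C3 -0.04, 0.10, 0.07; O6 -0.67, -0.46, -0.26.

N8 is the nitrogen of the drawing, formally positive on the left and neutral on the right; it holds the hydrogen and the vinyl group that stays in place. By the computed charges, among the labelled atoms N8 has become more negative by 0.15 e on the way to the transition state, more than any other. N8 is bonded directly to both ends of C3-O6, the carbon on the left of the drawing and the oxygen on both sides. O6 is the oxygen, drawn with a formal negative charge on the left and as the neutral bridge between nitrogen and vinyl carbon on the right. For this atom the picture is that on the way to the transition state O6 has become more positive by 0.21 e: the largest such shift among the labelled atoms. Of the whole shift in charge on the labelled atoms about half lies before the transition state.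

For the move of the vinyl group from nitrogen to oxygen the computed path has a 30.1 kcal/mol barrier in electronic energy above the minimum at the reactant end of the path at ωB97M-V/def2-TZVP//B3LYP-D3(BJ)/def2-SVP in the gas phase.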